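`C[C:7]#[N+:3][S-:6].C[C:9](c1ncco1)=[O:5]`

You have two new bonds to find, C7-O5 and S6-C9, and you can look for their four atoms in the reaction as drawn: `C[C:7]#[N+:3][S-:6].C[C:9](c1ncco1)=[O:5]>>C[C:7]1=[N:3][S:6][C@@:9](C)(c2ncco2)[O:5]1`. The step drawn here, read from left to right, is a 1,3-dipolar cycloaddition of a nitrile sulfide to a carbonyl group.

What are the two molecules on the left? One is `C[C:7]#[N+:3][S-:6]`, the nitrile sulfide: a chain of C7, N3 and S6, with a methyl group on C7, a triple bond C7-N3, a formal positive charge on N3 and a formal negative charge on S6. The other is `C[C:9](=[O:5])c1ncco1`, a ketone. Its carbonyl carbon C9 carries a methyl group and an oxazole ring, joined through the ring carbon that stands between the ring nitrogen and the ring oxygen, and its carbonyl oxygen is O5. And on the right? You have one molecule, `C[C:7]1=[N:3][S:6][C@@:9](C)(c2ncco2)[O:5]1`, with a five-membered ring of C7, N3, S6, C9 and O5. C7-O5 closes one side of that ring, and S6-C9 closes the other. Which bond is gone? None is: O5-C9 drops to a single bond, and C7-N3 is drawn double. N3 and S6 carry no formal charge on this side. C9 bears four different groups, namely the methyl group, the oxazole ring, S6 and O5, and the drawing gives it a defined configuration.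

All energies are electronic energies in the gas phase; the geometries come from B3LYP-D3(BJ)/def2-SVP and stay the same at both levels; by reaction energy is meant the difference between the separate, relaxed molecules of the two sides. The reaction energy of this step is -30.2 kcal/mol at B3LYP-D3(BJ)/def2-SVP, -26.7 kcal/mol at B3LYP-D3(BJ)/def2-TZVP; the shift is +3.5 kcal/mol. Within the class, over 63 counted steps, the median shift is +2.9 kcal/mol, with eight of ten between +2.2 kcal/mol and +3.5 kcal/mol; this step is among those counted and lies at the upper end of that span. With a further step of this class in hand, add 2.9 kcal/mol to the value at B3LYP-D3(BJ)/def2-SVP, and the result estimates that step's reaction energy at B3LYP-D3(BJ)/def2-TZVP, allowing 0.7 kcal/mol (how far that span reaches from its median); the margin tells how well the one level can stand in for the other in this class, not how accurate either is. Worked on this step, -30.2 kcal/mol plus 2.9 kcal/mol makes -27.3 kcal/mol; at B3LYP-D3(BJ)/def2-TZVP the calculation gives -26.7 kcal/mol; the difference, 0.6 kcal/mol, is inside the margin. This step's reaction energy is better taken from ωB97M-V/def2-TZVP, which on the same geometries gives -37.5 kcal/mol.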